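Let us put the step on the board and read it slowly: `C[N-:9][N+:5]#[C:2]c1ccccc1.COC[C:3]#[CH:1]>>COC[c:3]1[c:2](-c2ccccc2)[n:5][n:9](C)[cH:1]1`. The forecaster thought first of the five-membered ring in the product. As drawn, from left to right, this step is a 1,3-dipolar cycloaddition of a nitrile imine to an alkyne. Partner A is `C[N-:9][N+:5]#[C:2]c1ccccc1`, which bears C2, N5 and N9, and partner B is `[CH:1]#[C:3]COC`, which bears C1 and C3.

Let us walk round the drawing. C2 carries the phenyl group, N9 carries the methyl group, and N5 stands between them in a chain of three atoms. C3 is the inner carbon of the triple bond and carries the methoxymethyl group, while C1 is the terminal carbon with its hydrogen. Two bonds form, C2-C3 and N9-C1, and they tie the two ends of the chain to the two ends of the triple bond.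

We stay with the structures alone for a while. The forecaster reasoned that no bond should break on the way to the ring. It reasoned that the bonding of both partners should simply be redistributed into that ring, and it concluded that the step should be strongly exergonic. The forecaster inferred that the transition state should come early and lie on the reactant side.

Then come the two distances. The forecaster judged that C2 should be the more reactive end of the nitrile imine, and it expected C2-C3 to be the more advanced bond. The phenyl group on C2 and the methoxymethyl group on C3 should press against each other, and that contact should keep C2-C3 from shortening as much as it would toward a terminal carbon. N9-C1 should trail only slightly, and it should meet no such contact at the terminal carbon. The forecaster expected C2-C3 to end up a little shorter than N9-C1 at the saddle point.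

That leaves the height of the climb from the complex of the two partners. The forecaster thought that a nitrile imine should be a reactive partner. It reasoned that the alkyne should bring no activation of its own, and it expected the regiochemistry as drawn to add some cost.

With those thoughts on the left of the board, we turn to the calculation on the right. We fix the terms here: unless something else is named, an energy here is a free energy (harmonic, 1 atm) at M06-2X/def2-TZVP on geometries from B3LYP-D3(BJ)/def2-SVP in the gas phase and a barrier is counted from the complex of the two partners. For the overall step the calculation gives a reaction energy of -96.3 kcal/mol between the minima at the two ends of the path, in free energy (harmonic, 1 atm) at M06-2X/def2-TZVP//B3LYP-D3(BJ)/def2-SVP in the gas phase. For the climb we write down a barrier of 15.0 kcal/mol above the complex of the two partners, in free energy (harmonic, 1 atm) at M06-2X/def2-TZVP//B3LYP-D3(BJ)/def2-SVP in the gas phase. The blind forecast of 17.0 kcal/mol for the barrier in free energy (harmonic, 1 atm) above the complex of the two partners at M06-2X/def2-TZVP//B3LYP-D3(BJ)/def2-SVP in the gas phase was 2.0 kcal/mol too high, which counts as a hit.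

Now let us look at the frontier orbitals of the two molecules: the gap from the HOMO of partner B to the LUMO of partner A at B3LYP-D3(BJ)/def2-SVP, 5.9 eV, is smaller than the gap from the HOMO of partner A to the LUMO of partner B at B3LYP-D3(BJ)/def2-SVP, 6.4 eV. For the atoms and the bonds we need one more convention: the charges are IAO charges and the bond orders are of Wiberg's kind, in the IAO basis, at B3LYP-D3(BJ)/def2-SVP. Partner A has given up 0.06 e of charge at the transition state, and partner B has taken up 0.06 e of charge at the transition state. On the carbon of the chain we set a charge of -0.07 e on C2 at the reactant end of the path beside a charge of -0.01 e on C2 at the transition state. At the methylated nitrogen the pair is a charge of -0.25 e on N9 at the reactant end of the path and a charge of -0.19 e on N9 at the transition state.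

Let us take the geometry of the transition state itself. The optimised structure has C2-C3 measuring 2.41 Å; the forecast of 2.25 Å for C2-C3 was 0.16 Å too short. On the nitrogen side the same structure has N9-C1 measuring 2.33 Å. The forecast of 2.32 Å for N9-C1 was 0.01 Å too short, which counts as a hit. The guess that C2-C3 would be shorter than N9-C1 at the saddle point did not hold. For scale, the finished ring has C2-C3 measuring 1.43 Å at the product end of the path and N9-C1 measuring 1.36 Å.

What do the bonds look like at that saddle point? The two new contacts carry a C2-C3 bond order of 0.20 at the transition state and an N9-C1 bond order of 0.21. Inside the two partners the same structure has an N5-N9 bond order of 1.47, a C2-N5 bond order of 2.03 and a C3-C1 bond order of 2.63. The path runs in one stage, and along the path N9-C1 and C2-C3 change together. C2-C3 stands at 15% of its change in bond order at the transition state, and N9-C1 stands at 16% of its change in bond order. At the transition state, N9-C1 and C2-C3 are about equally far along. The two forming bonds have made 15% of their change in bond order on average at the transition state, and the blind forecast that the transition state would be early holds: the saddle point is early.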